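`[CH:2]#[N+:9][S-:3].C[N:8]=[CH2:4]`

Which bonds have to be made and broken between C2, C4, S3, N8 and N9 in `[CH:2]#[N+:9][S-:3].C[N:8]=[CH2:4]>>C[N:8]1[S:3][N:9]=[CH:2][CH2:4]1`?

The step drawn here, read from left to right, is a 1,3-dipolar cycloaddition of a nitrile sulfide to an imine. This way round is one of two ways in which these two partners could add; calculation alone does not settle which way such partners take in an experiment.

What stands on each side? The left side holds two molecules. The nitrile sulfide is a chain of C2, N9 and S3, with a triple bond C2-N9, a positive formal charge on N9 and a negative formal charge on S3. The imine has a double bond C4-N8. The right side holds one neutral molecule, a five-membered ring of one sulfur, two nitrogens and two carbons.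

What changes between the atoms? No bond breaks outright. Two bonds form, C2-C4 and S3-N8. C4-N8 drops to a single bond, and C2-N9 drops to a double bond.

What sits at the reacting atoms? On the left side, S3 is bonded to N9 alone. C2 carries one hydrogen, C4 two hydrogens, and N8 a methyl group.

Reaction energies are differences between the separate, relaxed molecules of the two sides; one set of geometries, optimised at B3LYP-D3(BJ)/def2-SVP, serves both levels; the comparison is of electronic energies in the gas phase. The reaction energy of this step is -32.1 kcal/mol at B3LYP-D3(BJ)/def2-SVP, -40.8 kcal/mol at ωB97M-V/def2-TZVP; that is a shift of -8.7 kcal/mol. Among the 69 steps counted for this class, the same change of level shifts the reaction energy by -5.4 kcal/mol in the median, by -6.8 kcal/mol to -4.4 kcal/mol in eight of ten; this step is not among those counted; it lies under that span. For a further step of this class, take 5.4 kcal/mol off the value at B3LYP-D3(BJ)/def2-SVP, and the result estimates that step's reaction energy at ωB97M-V/def2-TZVP; 1.4 kcal/mol is the margin, that span's farthest reach from its median; what the margin covers is the shift's spread among the counted steps, not the error of either level. This step by the rule: -32.1 kcal/mol less 5.4 kcal/mol comes to -37.5 kcal/mol; the calculation at ωB97M-V/def2-TZVP has -40.8 kcal/mol, 3.3 kcal/mol away, outside the margin.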